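Which groups sit on or next to the reacting atoms in `COC(=O)[C@]1(NC(C)=O)C[C@H:1]2[C:5](=O)[O:2][C@@H:4]1[CH:9]=[CH:7]2>>O=[C:5]=[O:2].COC(=O)[C@]1(NC(C)=O)C[CH:1]=[CH:7][CH:9]=[CH:4]1`? C1 and C4 each carry one hydrogen. C1 has a methylene group as its neighbour, and C4 has a neighbouring ring carbon that bears a methyl ester group and an acetamido group. C5 is a carbonyl carbon bonded to C1 and to O2.

As drawn, from left to right, this step is a retro-Diels-Alder loss of carbon dioxide from the bicyclic adduct of a 2-pyrone and an alkene.

What is the reactant? In `COC(=O)[C@]1(NC(C)=O)C[C@@H:1]2[CH:7]=[CH:9][C@H:4]1[O:2][C:5]2=O`, C1 and C4 are the bridgeheads, and three bridges of two atoms each join them. One bridge is C5 with O2, one is the double bond of C7 and C9, and one is the methylene group with the substituted carbon. Both bridgeheads are stereocentres as drawn.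

What are the products? The small one, `O=[C:5]=[O:2]`, is carbon dioxide, made up of C5, O2 and the former carbonyl oxygen. The other, `COC(=O)[C@@]1(NC(C)=O)C=CC=CC1`, is a cyclohexadiene. Its ring holds six carbon atoms.

Which bonds are gone? C1-C5 breaks and C4-O2 breaks. No atom takes a new partner.

Which of the remaining bonds change as drawn? C1-C7 rises to a double bond, and C9-C4 rises to a double bond. Between them, C7-C9 drops to a single bond. Within the departing fragment, O2-C5 rises to a double bond.

What is left at C1 and C4? Each is now an alkene carbon with one hydrogen, and the stereocentres at these two atoms are gone.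

One set of geometries, optimised at B3LYP-D3(BJ)/def2-SVP, serves both levels; by reaction energy is meant the difference between the separate, relaxed molecules of the two sides; electronic energies in the gas phase are used throughout. For this step the calculation gives a reaction energy of -9.4 kcal/mol at B3LYP/def2-SVP and of -3.1 kcal/mol at B3LYP-D3(BJ)/def2-SVP: a shift of +6.3 kcal/mol. Among the 384 steps counted for this class, the median shift is +6.2 kcal/mol and eight of ten fall between +5.5 kcal/mol and +7.2 kcal/mol; this step is among those counted and lies inside that span. For a further step in this class, add 6.2 kcal/mol to the value at B3LYP/def2-SVP, and the result estimates that step's reaction energy at B3LYP-D3(BJ)/def2-SVP, give or take 1.0 kcal/mol, that span's farthest reach from its median; the margin tells how well the one level can stand in for the other in this class, not how accurate either is. For this step the rule yields -9.4 kcal/mol plus 6.2 kcal/mol, that is -3.2 kcal/mol; the value computed at B3LYP-D3(BJ)/def2-SVP is -3.1 kcal/mol; the two values lie 0.1 kcal/mol apart, inside the margin.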